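For `C=C([C:4](N)=[O:5])[CH2:9][OH:1]>>C=C([CH:4](N)[OH:5])[CH:9]=[O:1]`, with C4-H9 and O5-H1 to be made and C9-H9 and O1-H1 to be broken, what barrier does this step have in two calculations on one set of geometries, where does it stand among its class, and what is to be allowed for on a next step of that class? The class of this step gathers steps that start from one molecule, drawn from two public data sets and recomputed alike, in each of which, as here, a carbon-hydrogen bond forms, a hydrogen-oxygen bond forms, a carbon-hydrogen bond breaks, a hydrogen-oxygen bond breaks, a carbon-oxygen single bond becomes a double bond and a carbon-oxygen double bond becomes a single bond. In the steps of one class the same bonds change and the same ones share an atom; the members have at most 10 non-hydrogen atoms. The reactant is an acrylamide. Its central alkene carbon, which has no label, carries a methylene end, the amide carbon C4 and the hydroxymethyl carbon C9. C4 bears the amino group and the doubly bonded O5. C9 bears H9, a second hydrogen and the hydroxyl oxygen O1, which holds H1. Two hydrogens change partners in this step: H9 passes from C9 to C4, and H1 passes from O1 to O5. C9-O1 rises to a double bond and C4-O5 drops to a single bond. At the saddle point the reacting atoms C4, O5, H1, O1, C9 and H9 form a ring of six atoms. The product carries an aldehyde group at C9 and a hydroxyl group at C4, which now bears the former H9 beside the amino group. Both barriers are electronic energies in the gas phase, counted from the minimum at the reactant end of the path, on geometries from B3LYP-D3(BJ)/def2-SVP. At B3LYP/def2-SVP this step's barrier is 69.9 kcal/mol, at B3LYP-D3(BJ)/def2-SVP 68.6 kcal/mol: a move by -1.3 kcal/mol. For that change the class's median is -0.5 kcal/mol over 80 steps computed alike; eight of ten lie between -1.2 kcal/mol and +0.1 kcal/mol; this step lies under the lower end of that span. A small median move, -0.5 kcal/mol: what counts on a next step of this class computed alike is the allowance, 0.7 kcal/mol around the barrier at B3LYP/def2-SVP with the median added: it held in eight of ten or more of these steps. This step's own barriers, 69.9 kcal/mol at B3LYP/def2-SVP and 68.6 kcal/mol at B3LYP-D3(BJ)/def2-SVP, differ by 1.3 kcal/mol; adding the median gives 69.4 kcal/mol and leaves 0.8 kcal/mol: outside the allowance. This step belongs to the 80 steps counted.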